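Two bonds have to be made in `Cl[C:7]#[N+:5][O-:2].FC(F)[C:8](C(F)(F)F)=[O:1]>>FC(F)[C@:8]1(C(F)(F)F)[O:2][N:5]=[C:7](Cl)[O:1]1`: C7-O1, which joins the carbon of one molecule to the carbonyl oxygen of the other, and O2-C8, which joins the oxygen of the first molecule to the carbonyl carbon of the second. The molecule that supplies C7, N5 and O2 is `Cl[C:7]#[N+:5][O-:2]`, a nitrile oxide: a chain of three atoms in which C7 is triply bonded to N5 and N5 is singly bonded to O2, with a formal positive charge on N5 and a formal negative charge on O2. A chlorine atom sits on C7. The molecule that supplies C8 and O1 is `FC(F)[C:8](C(F)(F)F)=[O:1]`, a ketone whose carbon C8 is doubly bonded to O1. The step drawn here, read from left to right, is a 1,3-dipolar cycloaddition of a nitrile oxide to a carbonyl group.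

C8 also bears the two groups next to the reacting atoms: a difluoromethyl group, whose carbon holds one hydrogen and two fluorine atoms, and a trifluoromethyl group, whose carbon holds three fluorine atoms. None of the five reacting atoms carries a hydrogen.

Now the step itself, atom by atom. C7 takes on O1 as a new neighbour, and C7-O1 forms. O2, bonded in the reactant to N5 alone, takes on C8, and O2-C8 forms. As drawn, no bond breaks. C7-N5 drops to a double bond, and O1-C8 drops to a single bond. O2 stays attached to N5, the chlorine stays on C7, and every atom of both molecules stays in the product. The formal charges on N5 and O2 are absent from the drawn product, `FC(F)[C@:8]1(C(F)(F)F)[O:2][N:5]=[C:7](Cl)[O:1]1`. This product is a five-membered ring that runs C8, O2, N5, C7, O1 and back to C8, with two oxygens, one nitrogen and two carbons. In it C8 holds four different groups, namely O1, O2, the difluoromethyl group and the trifluoromethyl group, and C7 holds the chlorine, O1 and N5. At the saddle point of this step the reacting atoms C7, N5, O2, C8 and O1 form a ring of five atoms.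

Counted from the complex of the two partners, the energies are electronic, at B3LYP-D3(BJ)/def2-SVP in the gas phase; how far a bond has come is measured by the share made of its change in Wiberg bond order from end to end of the path. This step's barrier is 9.7 kcal/mol and its reaction energy -34.8 kcal/mol. At the saddle point C7-O1 measures 2.04 Å (bond order 0.25) and O2-C8 measures 2.06 Å (bond order 0.31).

The 50 steps of its class, computed alike, have a median of 30% for how far the two forming bonds have come at the saddle point, and eight of ten lie between 27% and 31%; here it is 27% on the mean: this step lies at the lower edge of that span, within a point of its end. Up to a reaction energy of -28.4 kcal/mol, their median, these steps make up the more downhill half, with saddle points at a median of 29%; the other half at 31%: in this class the bonds have come less far at the saddle points of the more downhill steps; this step is of the more downhill half. Its class beside two others computed alike, in the order of their median reaction energies; each gives that median and the median of how far the bonds have come at the saddle points: 66 steps of the kind a 1,3-dipolar cycloaddition of a carbonyl oxide to an alkene: -52.5 kcal/mol, 21%; this step's own class, 50 steps: -28.4 kcal/mol, 30%; 72 steps of the kind a [2,3]-sigmatropic rearrangement of a propargylic sulfenate to an allenyl sulfoxide: +4.1 kcal/mol, 50%. In this step's class the bonds have come within 3 points of the class's median in eight of ten or more of the steps: so much to allow for on a next step of the class; less far the more downhill that next step is. On the same geometries the more reliable ωB97M-V/def2-TZVP gives this step a reaction energy of -44.0 kcal/mol. At ωB97M-V/def2-TZVP the median reaction energy for this step's class would be about -38 kcal/mol in place of -28.4 kcal/mol. At ωB97M-V/def2-TZVP the median reaction energy for the [2,3]-sigmatropic rearrangement of a propargylic sulfenate to an allenyl sulfoxide would be about -4 kcal/mol in place of +4.1 kcal/mol, so over half of the steps counted for it are downhill, not uphill.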